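`[H]/N=[CH:2]/C.C=[CH:6][N:4](C)C`

On C2 of the reaction `[H]/N=[CH:2]/C.C=[CH:6][N:4](C)C>>[H]/N=[C:2](/C)[N:4](C)C.C=[CH2:6]` sit a methyl group, the hydrogen H2 and a double bond to a nitrogen; on C6 sit a hydrogen, a double bond to a methylene end and the nitrogen N4, which bears two methyl groups. In this step, as in every member of its class, a carbon-hydrogen bond forms, a carbon-nitrogen bond forms, a carbon-hydrogen bond breaks and a carbon-nitrogen bond breaks; the members are steps that start from two molecules, all from a public data set and recomputed here. Of a structure only the changing bonds, and which of them have an atom in common, decide on membership; 9 non-hydrogen atoms is the largest member's size. The molecule that holds C2, `[H]/N=[CH:2]/C`, is an imine with one hydrogen on its nitrogen, and C2 is its imine carbon. The molecule that holds C6, `C=[CH:6][N:4](C)C`, is an enamine, a tertiary amine whose third substituent is a vinyl group, with C6 as the vinyl carbon bonded to nitrogen. Neither molecule carries a formal charge. C2-H2 breaks in the imine and N4-C6 breaks in the enamine, and in the same step C6-H2 forms and N4-C2 forms. The reacting atoms C2, H2, C6 and N4 form a ring of four atoms at the saddle point. The products are `[H]/N=[C:2](/C)[N:4](C)C`, an amidine in which C2 now bears N4 with its two methyl groups, and `C=[CH2:6]`, ethene, in which C6 now bears the former H2 beside its own hydrogen. On geometries from B3LYP-D3(BJ)/def2-SVP throughout: electronic energies in the gas phase, with barriers from the separated molecules. This step's barrier is 80.0 kcal/mol at M06-2X/def2-TZVP and 82.2 kcal/mol at ωB97M-V/def2-TZVP: it moves by +2.2 kcal/mol. Of its class 60 steps are computed alike: for them that move has a median of +1.0 kcal/mol, and eight of ten lie between -0.5 kcal/mol and +1.5 kcal/mol: this step lies over the upper end of that span. Here the allowance outweighs the class's median move, +1.0 kcal/mol; for a next step computed alike expect the barrier at ωB97M-V/def2-TZVP within 1.5 kcal/mol of its barrier at M06-2X/def2-TZVP plus the class's median: eight of ten or more of the counted steps lay inside. For this step the sum of 80.0 kcal/mol and the median is 81.0 kcal/mol; the barrier at ωB97M-V/def2-TZVP is 82.2 kcal/mol, 1.2 kcal/mol away, within the allowance; without the median the distance is 2.2 kcal/mol; the allowance is the longer of the span's two sides from the median, so a step beyond the end nearer the median can still lie within the allowance. This step is one of the 60 steps counted.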